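`C/[CH:2]=[C:4](\C#N)[O:9][B:1](C)C.C[CH:6]=[O:3]`

Student: How far, and which way, is the reaction energy of this boron step corrected?

Tutor: Take the ring of six atoms in which the bonds change, B1, O9, C4, C2, C6 and O3, and read the reaction as drawn: `C/[CH:2]=[C:4](\C#N)[O:9][B:1](C)C.C[CH:6]=[O:3]>>C[C@H:2]([C:4](C#N)=[O:9])[C@@H:6](C)[O:3][B:1](C)C`. The step drawn here, read from left to right, is an aldol addition of a boron enolate to an aldehyde over a ring of six in which boron passes from the enolate's oxygen to the aldehyde's. On the left stand two molecules, the boron enolate `C/[CH:2]=[C:4](\C#N)[O:9][B:1](C)C` and the aldehyde `C[CH:6]=[O:3]`. On the right stands one molecule, `C[B:1](C)[O:3][C@H:6](C)[C@H:2](C)[C:4](=[O:9])C#N`, a carbonyl compound whose O3 carries the boron. Two bonds are new on the product side. The new carbon-carbon bond is C2-C6, between the enolate's C2 and the aldehyde's C6. The new boron-oxygen bond is B1-O3, between the boron and the aldehyde's oxygen. One bond is gone: O9-B1 breaks, and the enolate's oxygen parts from the boron. In the same step C4-O9 rises to a double bond, C2-C4 drops to a single bond, and O3-C6 drops to a single bond. A cyano group sits on C4, one methyl group on C2, one on C6, and two on B1. In the product C2 and C6 are stereocentres, each drawn with its own configuration.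

The class is one in which two molecules become one; everything here is at B3LYP-D3(BJ)/def2-SVP in the gas phase, the geometries and harmonic frequencies too; for both reaction energies the reactant side's energy is taken off the product side's: a difference between the separate, relaxed molecules of the two sides; 298.15 K, every species an ideal gas at 1 atm; the entropy term means minus the temperature times the entropy of the product side less that of the reactant side, so lost entropy shows as a plus. This step has an electronic reaction energy of -22.0 kcal/mol; in free energy it stands at -5.5 kcal/mol: a correction of +16.5 kcal/mol. By itself the entropy term is +13.2 kcal/mol: of two molecules' translation and rotation only one molecule's is left in the product; zero-point energy and thermal enthalpy make up the other +3.3 kcal/mol of the correction. Over 30,148 computed steps of every class in which two molecules become one (up to 28 non-hydrogen atoms), the median of the corrections is +18.1 kcal/mol and four in five fall between +16.0 kcal/mol and +19.8 kcal/mol; without a class to go by, the rule by the count of molecules gives the estimate: the electronic reaction energy plus 18.1 kcal/mol, with a margin of 2.1 kcal/mol. That margin comes from the classes counted, most of them cycloadditions, and does not hold for every class: many steps that join two molecules add only about 15 kcal/mol. +16.3 kcal/mol is the median correction of 70 counted steps of this one class; four in five of them lie from +15.0 kcal/mol to +16.9 kcal/mol; the step told here stands inside that range. For a further step of the class: add 16.3 kcal/mol to its electronic reaction energy to obtain the one in free energy; margin 1.3 kcal/mol, and at least four in five of the counted corrections lie that near the median; neither margin says how accurate a reaction energy is at this level: each measures the spread of the correction. The rule by the count of molecules, worked on this step, gives -3.9 kcal/mol where the calculation has -5.5 kcal/mol: 1.6 kcal/mol apart, inside that rule's margin of 2.1 kcal/mol. The class's rule yields -22.0 kcal/mol plus 16.3 kcal/mol, that is -5.7 kcal/mol, and leaves 0.2 kcal/mol to the computed -5.5 kcal/mol: inside the class's margin of 1.3 kcal/mol; of the two the class's rule lands nearer.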